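`FC(F)(F)c1ccc([N:1]=[N+:2]=[N-:8])cc1.C1CC1[CH:5]=[CH2:3]`

Which bonds have to be made and broken among N1, N2, N8, C3 and C5 in `FC(F)(F)c1ccc([N:1]=[N+:2]=[N-:8])cc1.C1CC1[CH:5]=[CH2:3]>>FC(F)(F)c1ccc([N:1]2[N:2]=[N:8][C@@H:5](C3CC3)[CH2:3]2)cc1`? As drawn, from left to right, this step is a 1,3-dipolar cycloaddition of an azide to an alkene.

Two bonds form, N1-C3 and N8-C5. N1-N2 drops to a single bond, and C3-C5 drops to a single bond. The link between N2 and N8 is drawn as a double bond on both sides of the arrow. No bond breaks outright: every pair of atoms joined in a reactant stays joined in the product.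

Which molecule brings which atoms? One reactant, `[N-:8]=[N+:2]=[N:1]c1ccc(C(F)(F)F)cc1`, is an aryl azide. It supplies the chain of N1, N2 and N8, with a formal positive charge on N2 and a formal negative charge on N8. The other, `[CH2:3]=[CH:5]C1CC1`, is vinylcyclopropane, and it supplies the two alkene carbons, C3 and C5.

What sits at each reacting atom? N1 bears a benzene ring, which carries the trifluoromethyl group para to N1. N8 is the end of the chain and bears no other group. C3 is a methylene end with two hydrogens. C5 bears one hydrogen and the cyclopropyl group, a ring of three carbons that stays intact as drawn.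

What is new in the product? The structure `FC(F)(F)c1ccc([N:1]2[CH2:3][C@H:5](C3CC3)[N:8]=[N:2]2)cc1` holds a new five-membered ring of N1, N2, N8, C5 and C3, and it carries no formal charges. N1 now bears the aryl group and C3, while C5 is a stereocentre bearing N8, C3, hydrogen and the cyclopropyl group.

Counted from the separated molecules: electronic energies, gas phase, geometries from B3LYP-D3(BJ)/def2-SVP throughout. At M06-2X/def2-TZVP this step's barrier is 22.7 kcal/mol, at ωB97M-V/def2-TZVP 20.3 kcal/mol: a move by -2.4 kcal/mol. Eight of ten of the 443 steps of its class computed alike show a move between -2.7 kcal/mol and -1.9 kcal/mol, with a median of -2.4 kcal/mol: this step lies inside that span. For a next step of this class computed alike: add the class's median to the barrier at M06-2X/def2-TZVP and allow for 0.5 kcal/mol: so near the sum came to the barrier at ωB97M-V/def2-TZVP in eight of ten or more of these steps. On this step itself 22.7 kcal/mol with the median added gives 20.3 kcal/mol, 0.0 kcal/mol from the 20.3 kcal/mol at ωB97M-V/def2-TZVP: within that allowance.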